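Question: for the addition of `CC(=O)C#[N+][O-]` to `C1=CC1`, describe how the bonds change along the computed path, where the transition state lies and how high the barrier is.

Answer. Start with what the drawn structures show. In `CC(=O)[C:9]#[N+:1][O-:8]` three reacting atoms stand in a row: the carbon C9, the nitrogen N1 with a formal positive charge, and the oxygen O8 with a formal negative charge. C9 is drawn with a triple bond to N1, and on its other side it carries an acetyl group, so a carbonyl carbon sits directly next to a reacting atom. O8 is terminal and is bonded to N1 alone. In `C1[CH:6]=[CH:5]1` the reacting atoms are C5 and C6, the two carbons of the double bond in a ring of three carbons. Each of them bears one hydrogen, and both are joined to the same methylene carbon. As drawn, the two alkene carbons have identical surroundings, while the two ends of the other partner are different elements.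

The product `CC(=O)[C:9]1=[N:1][O:8][C@@H:5]2C[C@H:6]12` tells which bonds must change. C9-C6 forms and O8-C5 forms. C9-N1 drops to a double bond, and C6-C5 drops to a single bond. The carbocycle stays intact and ends up sharing the edge between C5 and C6 with the new heterocycle. At the saddle point the reacting atoms C9, N1, O8, C5 and C6 make up a ring of five atoms.

Three questions are open. How many stages does the path have? Where on it does the energy maximum lie, and how high is it? Do the carbon-carbon bond and the carbon-oxygen bond close side by side, or one after the other?

Two conventions are needed for what comes next: energies are given in electronic energy at B3LYP-D3(BJ)/def2-SVP in the gas phase, unless something else is named, and a barrier is counted from the complex of the two partners; and by bond order is meant the Wiberg bond order in the IAO basis, by charge the IAO charge.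

On the count of stages, the calculation finds that the path has a single stage.

Now walk the path from the reactant end, watching the two gaps that have to close, the one between C9 and C6 and the one between O8 and C5. The top of the energy profile is the place to stop and look at both: at 19% of the stretch of the path in which the bonds change the electronic energy at B3LYP-D3(BJ)/def2-SVP in the gas phase is 8.2 kcal/mol above the complex of the two partners, with C9-C6 at 2.23 Å (bond order 0.22), O8-C5 at 2.65 Å (0.13). For the position of that maximum, judged by how far the bond changes have come, the transition state is early. The height of the climb comes out as a barrier of 8.2 kcal/mol in electronic energy above the complex of the two partners at B3LYP-D3(BJ)/def2-SVP in the gas phase. A single-point energy on the same geometries yields a barrier of 10.1 kcal/mol in electronic energy above the complex of the two partners at ωB97M-V/def2-TZVP//B3LYP-D3(BJ)/def2-SVP in the gas phase.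

Past the summit the thing to watch is again the pair of distances, now on the product side. In the computed profile, at 74% of the stretch of the path in which the bonds change the electronic energy at B3LYP-D3(BJ)/def2-SVP in the gas phase is 34.3 kcal/mol below the complex of the two partners, with C9-C6 at 1.54 Å (bond order 0.95), O8-C5 at 2.02 Å (0.65).

What remains is the sequence of the two ring-closing bonds. Each has its own midpoint on the path: C9-C6 reaches half of its change at 35% of the stretch of the path in which the bonds change, and O8-C5 reaches half of its change at 53% of that stretch. As for the sequence itself, along the path O8-C5 lags behind C9-C6.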